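Look with me at today's case: `CCCn1c(c2c(n(c1=O)CCC)[nH]c(n2)-c1cn[c:9]([O-:7])cc1)=O.[CH3:5][Br:1]>>n1(c(=O)n(c(c2c1[nH]c(-c1cc[c:9]([O:7][CH3:5])nc1)n2)=O)CCC)CCC.[Br-:1]`. The forecaster pictured O7 attacking C5 from the back with bromide departing opposite. What did you get from that picture alone? The forecaster reasoned that a bare methyl carbon and a good leaving group should make the intrinsic demand small.

Now turn to the nucleophile, as the forecaster did. To the forecaster, O7 would be far from a localized alkoxide. It thought the charge on O7 would be shared with the ring nitrogen next to C9 and across the pyridine ring. It expected the bicyclic system at the far side of that ring to take up part of the charge as well. The forecaster reasoned that such a large anion should be a rather weak base. It inferred that this oxygen would have less driving force than a simple phenoxide.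

How high should the barrier be, then? Counting electronic energy alone, you would expect the saddle point to lie close to the separated partners, in the forecaster's view. The forecaster argued that joining two species should add a free-energy cost from lost translational and rotational entropy. It concluded that the barrier should be positive.

And what about the two lengths? The forecaster reasoned that a delocalized and weakly basic oxygen should give a fairly central to slightly late transition state. It expected C5-Br1 to be stretched well beyond its length in the reactant. It also expected O7-C5 to stand well above its final length.

Now let us open the calculation. The drawing shows a substitution of halide by an aryloxide. Both geometries and energies were produced by OrbMol v2, which is a neural network potential. Barriers count from the isolated molecules, in gas-phase free energy (low modes treated after Grimme, 1 atm and 298 K), where nothing else is named. GFN2-xTB gave charges and Wiberg bond orders.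

How high is the climb? The computation returns a 15.3 kcal/mol barrier. The blind forecast of 11.0 kcal/mol for the barrier turned out 4.3 kcal/mol too low. The balance of the step is a reaction energy of -3.0 kcal/mol between the separate, relaxed molecules of both sides. A single initial conformer underlies the barrier.

Let us go to the saddle point itself, and take the charge there. The substrate has given up charge at the transition state, and the bromomethane has taken up charge at the transition state. What do the bonds show in that same structure? You find a bond order of 0.32 for O7-C5 at the saddle point, a bond order of 0.57 for C5-Br1 and a bond order of 1.41 for C9-O7.

Now take the distances, one bond at a time. For the forming bond, you have an O7-C5 distance of 2.01 Å at the saddle point and an O7-C5 distance of 1.45 Å at the product end. The blind forecast of 2.00 Å for O7-C5 at the saddle lay 0.01 Å too short. And the breaking bond? Here the optimised structures give C5-Br1 measuring 1.96 Å at the reactant end and a C5-Br1 distance of 2.38 Å at the transition state. The guess of 2.33 Å for C5-Br1 was 0.05 Å too short. The potential approximates ωB97M-V/def2-TZVPD.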